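Both reactions keep the same working end, a sulfur carrying a hydrogen and a silicon, tied through a two-carbon chain to a benzene ring, as the 3-methoxyphenyl member, `COc1cccc(CC[S@@H+:3][SiH2-:4])c1>>COc1cccc(CC[S:3][SiH3:4])c1`, and the 4-chlorophenyl member, `Clc1ccc(CC[S@H+:3][SiH2-:4])cc1>>Clc1ccc(CC[S:3][SiH3:4])cc1`, both have it. Reading the drawings as a synthetic chemist does, H3 moves from S3 to Si4. The S3-H3 bond breaks and the Si4-H3 bond forms in the same step. S3 and Si4 stay joined. In the reactant, S3 carries a formal plus and Si4 a formal minus, with two hydrogens on the silicon. In the product both formal charges are gone, and the silicon has three hydrogens.

The one change is out on the ring: the 3-methoxyphenyl group in one member, the 4-chlorophenyl group in the other. The ring gains and loses no bond here. The changed group sits on no reacting atom and next to none of them, and the two-carbon chain stands between the ring and S3. Does a group out there reach the barrier at all? Does it shift the hydrogen at the transition state, or the charges on the reacting atoms? Where does each step end?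

As for the energies, the setting, unless another is named: electronic energy, ωB97M-V/def2-TZVP//B3LYP-D3(BJ)/def2-SVP, the gas phase, with a barrier measured from the reactant at its lowest located minimum. On the barrier itself, from the 3-methoxyphenyl member to the 4-chlorophenyl member the barrier in electronic energy above the reactant at its lowest located minimum at ωB97M-V/def2-TZVP//B3LYP-D3(BJ)/def2-SVP in the gas phase goes down by 1.1 kcal/mol, from 20.7 kcal/mol to 19.6 kcal/mol.

Now to the transition state of each member. For the bond changes and charges, the charges are IAO charges and the bond orders are of Wiberg's kind, in the IAO basis, at B3LYP-D3(BJ)/def2-SVP. The change sits on the ring, and the hydrogen in transit is the thing to check, with S3-H3 and Si4-H3 taken as a pair. Here, at the transition state of the 3-methoxyphenyl member, S3-H3 and Si4-H3 are about equally far along. In the other member, S3-H3 and Si4-H3 are about equally far along at the transition state of the 4-chlorophenyl member. Along the path, the transition state is late in both members. Set side by side, the two members are about the same in the Si4-H3 distance, the S3-H3 distance, the charge on Si4, the charge on S3 and the charge on H3, all at the transition state.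

Next comes the end of the step, where the reaction energy in electronic energy between the reactant and the product, each at its lowest located minimum at ωB97M-V/def2-TZVP//B3LYP-D3(BJ)/def2-SVP in the gas phase for the 3-methoxyphenyl member, -44.8 kcal/mol, is higher than that for the 4-chlorophenyl member, -46.0 kcal/mol. The pair closes on a second barrier comparison: the barrier in electronic energy above the reactant at its lowest located minimum at B3LYP-D3(BJ)/def2-SVP in the gas phase for the 4-chlorophenyl member, 14.8 kcal/mol, is lower than that for the 3-methoxyphenyl member, 16.1 kcal/mol.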